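Student: When people quote "the barrier" of this step, which number do they mean, given that one saddle point can carry several?

Tutor: Let us begin from the drawing, `C[C:1]#[N+:9][N-:4]/[C:10](C)=[C:7](/C1CCC1)[CH3:2]>>C/[CH:1]=[N:9]/[N:4]=[C:10](/C)[C:7](C1CCC1)=[CH2:2]`. C1 carries a methyl group and is triply bonded to N9, which has a formal positive charge. N9 is joined to N4, which has a formal negative charge. N4 sits on C10, and C10 carries a second methyl group and a double bond to C7. C7 in turn holds a cyclobutyl group and the methyl carbon C2, and C2 holds H2. On the right of the arrow the former H2 sits on C1: H2-C1 forms and H2-C2 breaks. The formal charges are gone there. On that side C2-C7 and C10-N4 are drawn double, C7-C10 is drawn single, and N9-C1 is drawn double.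

As drawn, from left to right, this step is a [1,6] shift of hydrogen from a methyl group, cis to the dipole on the far carbon of the vinyl group, to the nitrile carbon of an N-vinyl nitrile imine, giving an azine. This shift is one of two rival steps of this nitrile imine, and this calculation does not show it to beat the other, ring closure to a 4H-pyrazole.

So what is open? How high does the saddle point stand above the reactant? Does the answer depend on where the count starts? What happens to it from level to level, and from medium to medium? Where does the step end up?

For a plain answer, unless something else is named, barriers are counted from the reactant at its lowest located minimum and given in electronic energy, in the gas phase, at ωB97M-V/def2-TZVP//B3LYP-D3(BJ)/def2-SVP. On that count the step has a barrier of 24.0 kcal/mol in electronic energy above the reactant at its lowest located minimum at ωB97M-V/def2-TZVP//B3LYP-D3(BJ)/def2-SVP in the gas phase.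

The count can start elsewhere. The minimum at the reactant end of the path is a starting point of its own, and from there the same saddle point has a barrier of 22.0 kcal/mol in electronic energy above the minimum at the reactant end of the path at ωB97M-V/def2-TZVP//B3LYP-D3(BJ)/def2-SVP in the gas phase.

Now the level of theory. Level after level on the same structures (the saddle point and the minima on both sides, from B3LYP-D3(BJ)/def2-SVP), the barrier in electronic energy above the reactant at its lowest located minimum in the gas phase reads 22.9 kcal/mol at B3LYP-D3(BJ)/def2-SVP, 21.9 kcal/mol at PBE0-D3(BJ)/def2-SVP, 22.0 kcal/mol at PBE0-D3(BJ)/def2-TZVP, 22.9 kcal/mol at ωB97X-D/6-311+G(d,p) and 24.0 kcal/mol at ωB97M-V/def2-TZVP. Each can be set against the level on which the geometries were optimised. From B3LYP-D3(BJ)/def2-SVP to PBE0-D3(BJ)/def2-SVP//B3LYP-D3(BJ)/def2-SVP the barrier, counted from the reactant at its lowest located minimum, moves by 1.0 kcal/mol: the two values count as about the same; both barriers are in electronic energy in the gas phase. In the same way, from B3LYP-D3(BJ)/def2-SVP to PBE0-D3(BJ)/def2-TZVP//B3LYP-D3(BJ)/def2-SVP the barrier, counted from the reactant at its lowest located minimum, moves by 0.9 kcal/mol: the two values count as about the same; both barriers are in electronic energy in the gas phase. For the third comparison, from B3LYP-D3(BJ)/def2-SVP to ωB97X-D/6-311+G(d,p)//B3LYP-D3(BJ)/def2-SVP the barrier, counted from the reactant at its lowest located minimum, moves by 0.0 kcal/mol: the two values count as about the same; both barriers are in electronic energy in the gas phase.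

Does a continuum medium move the count? Two media, each in two models, remain. The barrier, counted from the reactant at its lowest located minimum, moves by 0.5 kcal/mol on the way from the gas phase into a conductor-like polarizable continuum model of acetonitrile, at B3LYP-D3(BJ)/def2-SVP, in electronic energy: the two values count as about the same. Alongside that, the barrier, counted from the reactant at its lowest located minimum, moves by 0.0 kcal/mol on the way from the gas phase into the SMD (solvation model based on density) continuum model of acetonitrile, at B3LYP-D3(BJ)/def2-SVP, in electronic energy: the two values count as about the same. Turning to the other medium, the barrier, counted from the reactant at its lowest located minimum, moves by 0.2 kcal/mol on the way from the gas phase into a conductor-like polarizable continuum model of toluene, at B3LYP-D3(BJ)/def2-SVP, in electronic energy: the two values count as about the same. Its second model adds that the barrier, counted from the reactant at its lowest located minimum, moves by 0.5 kcal/mol on the way from the gas phase into the SMD (solvation model based on density) continuum model of toluene, at B3LYP-D3(BJ)/def2-SVP, in electronic energy: the two values count as about the same.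

And where does the step lead? The path closes on a -24.7 kcal/mol reaction energy in electronic energy between the minima at the two ends of the path at B3LYP-D3(BJ)/def2-SVP in the gas phase. The same step also shows a -31.0 kcal/mol reaction energy in electronic energy between the minima at the two ends of the path at ωB97M-V/def2-TZVP//B3LYP-D3(BJ)/def2-SVP in the gas phase.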